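Question: for the rearrangement `C[O:6][C:8](C)(O)[C:2](C)=[O:1]>>C[O:6][C:2]1(C)[O:1][C:8]1(C)O`, how high is the barrier, and by how much does the number move when the level of theory is changed while the geometries are kept?

Answer. Start with the groups around the reacting atoms in `C[O:6][C:8](C)(O)[C:2](C)=[O:1]`. C8 carries a methyl group, a hydroxyl group and the methoxy oxygen O6, and it is joined directly to C2. C2 is a ketone carbon: it carries a methyl group and the doubly bonded oxygen O1. In the product `C[O:6][C:2]1(C)[O:1][C:8]1(C)O` the methoxy group stands on C2, and O1 bridges C2 and C8, so the product holds a three-membered ring made of two carbons and one oxygen. The hydroxyl group stays on C8, and both methyl groups stay where they were.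

Reading the two drawings against each other gives the list of changes. C8-O6 breaks. C2-O6 forms, which moves the methoxy group to the neighbouring carbon. C8-O1 forms, which closes the small ring. C2-O1 drops to a single bond. The reacting atoms are C2, O1, C8 and O6, and at the saddle point they form a ring of four atoms.

The saddle point and the minima on both sides of it were optimised at B3LYP-D3(BJ)/def2-SVP, and every other level is a single point on those structures. As for the convention, energies are given in electronic energy at B3LYP-D3(BJ)/def2-SVP in the gas phase, unless something else is named, and a barrier is counted from the minimum at the reactant end of the path. How high does the path go, and where does it end? For the climb the calculation gives a barrier of 47.8 kcal/mol in electronic energy above the minimum at the reactant end of the path at B3LYP-D3(BJ)/def2-SVP in the gas phase. For the product end it gives a reaction energy of 15.8 kcal/mol in electronic energy between the minima at the two ends of the path at B3LYP-D3(BJ)/def2-SVP in the gas phase.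

What does the same functional give once its dispersion term is left out? The calculation gives a barrier of 47.7 kcal/mol in electronic energy above the minimum at the reactant end of the path at B3LYP/def2-SVP//B3LYP-D3(BJ)/def2-SVP in the gas phase. Set against the level of the geometry, going from B3LYP-D3(BJ)/def2-SVP to B3LYP/def2-SVP//B3LYP-D3(BJ)/def2-SVP, in electronic energy in the gas phase, moves the barrier, counted from the minimum at the reactant end of the path, by 0.1 kcal/mol, which counts as about the same. The product end comes with a reaction energy of 14.6 kcal/mol in electronic energy between the minima at the two ends of the path at B3LYP/def2-SVP//B3LYP-D3(BJ)/def2-SVP in the gas phase.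

Next come the two other functionals, each with the other basis set. What do they make of this saddle point? One of them yields a barrier of 51.6 kcal/mol in electronic energy above the minimum at the reactant end of the path at M06-2X/def2-TZVP//B3LYP-D3(BJ)/def2-SVP in the gas phase. In the calculation, going from B3LYP-D3(BJ)/def2-SVP to M06-2X/def2-TZVP//B3LYP-D3(BJ)/def2-SVP, in electronic energy in the gas phase, raises the barrier, counted from the minimum at the reactant end of the path, by 3.9 kcal/mol. With it goes a reaction energy of 12.9 kcal/mol in electronic energy between the minima at the two ends of the path at M06-2X/def2-TZVP//B3LYP-D3(BJ)/def2-SVP in the gas phase.

The remaining functional yields a barrier of 49.1 kcal/mol in electronic energy above the minimum at the reactant end of the path at ωB97M-V/def2-TZVP//B3LYP-D3(BJ)/def2-SVP in the gas phase. Its product end comes with a reaction energy of 14.3 kcal/mol in electronic energy between the minima at the two ends of the path at ωB97M-V/def2-TZVP//B3LYP-D3(BJ)/def2-SVP in the gas phase. Against the level of the geometry, going from B3LYP-D3(BJ)/def2-SVP to ωB97M-V/def2-TZVP//B3LYP-D3(BJ)/def2-SVP, in electronic energy in the gas phase, raises the barrier, counted from the minimum at the reactant end of the path, by 1.4 kcal/mol.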